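`C(Oc1ccc(C(Oc2cnc[c:4]c2N(C[CH:3]=[CH2:6])C(=O)Nc2ccccc2)=O)cc1)C`

We have two bonds to watch, C3-C4 and C6-C3, in this reaction: `C(Oc1ccc(C(Oc2cnc[c:4]c2N(C[CH:3]=[CH2:6])C(=O)Nc2ccccc2)=O)cc1)C>>c1cc(ccc1OCC)C(Oc1c2N(C[C@@H:3]([c:4]2cnc1)[CH2:6])C(=O)Nc1ccccc1)=O`. C3-C4 forms, and nothing on the drawing breaks. C6-C3, drawn double in the reactant, turns into a single bond in the product. What happens here is a closure of a five-membered ring by an aryl radical at an allyl group.

Let us read the neighbourhood of these atoms. C4 is the pyridine ring carbon that carries the unpaired electron. One of its ring neighbours bears the nitrogen that holds the allyl group, and that same nitrogen also carries a carbonyl with a phenylamino group on it. Next along the pyridine ring stands the carbon with the ester oxygen of the ethoxybenzoate. C3 is the inner carbon of the allyl double bond, and C6 is its terminal methylene. In the product, C6 stands outside the new ring, on C3, as a methylene carrying the unpaired electron.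

What do we ask of the geometry? How close are C3 and C4 in the transition state, and how far has the double bond stretched there? For the double bond we begin with C6-C3 measuring 1.33 Å in the path's first minimum. The transition state shows C3-C4 at 2.28 Å at the transition state, alongside C6-C3 at 1.35 Å in the transition state. The finished ring has C3-C4 at 1.52 Å at the product end, alongside C6-C3 at 1.48 Å at the end of the path.

Now we turn to the energies. For these, gas-phase free energy (1 atm, 298 K, low modes after Grimme) is meant, counted from the minimum at the start of the path. Behind both energies and geometries stands the neural network potential OrbMol v2. How high is the climb to that transition state? We find a barrier that comes to 3.2 kcal/mol. And where does the step finish? The calculation places it at a reaction energy of -32.2 kcal/mol between the two end minima. The barrier belongs to a single initial conformer. The potential was trained to match ωB97M-V with def2-TZVPD.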